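A: Take the bonds to be made and broken in `C[B:7](C)[CH2:4]/[CH:5]=[CH:2]/c1ccc(Br)cc1>>C[B:7](C)[C@@H:2](c1ccc(Br)cc1)[CH:5]=[CH2:4]`: B7-C2 forms and B7-C4 breaks.

B: And the three carbons between those two ends?

A: C5-C2 drops to a single bond, and C4-C5 rises to a double bond. The boron atom, with its two methyl groups, starts on the methylene end C4 and finishes on C2, the carbon that bears the bromophenyl ring.

A: As drawn, from left to right, this step is a 1,3-borotropic shift of an allylboron compound.

B: Where was the geometry found?

A: The saddle point and the minima on both sides were optimised at B3LYP-D3(BJ)/def2-SVP in the gas phase. Every other level here is a single point on those geometries.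

B: What is open, then? How high is the barrier at that level, how high at each of the others, and what is the reaction energy at each?

A: Let us fix the ground for the numbers. Energies are given in electronic energy at B3LYP-D3(BJ)/def2-SVP in the gas phase, unless something else is named, and a barrier is counted from the reactant at its lowest located minimum.

B: How high at the geometry's own level?

A: The calculation finds a 16.3 kcal/mol barrier in electronic energy above the reactant at its lowest located minimum at B3LYP-D3(BJ)/def2-SVP in the gas phase.

B: And the two sides of the step?

A: Between them stands a reaction energy in electronic energy between the separate, relaxed molecules of the two sides at B3LYP-D3(BJ)/def2-SVP in the gas phase that comes to 5.9 kcal/mol.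

B: Now keep those geometries and change the level. What barrier does M06-2X/6-31G(d) give?

A: That single point yields an 11.0 kcal/mol barrier in electronic energy above the reactant at its lowest located minimum at M06-2X/6-31G(d)//B3LYP-D3(BJ)/def2-SVP in the gas phase.

B: What is the shift against the geometry's own level?

A: In electronic energy in the gas phase, the change from B3LYP-D3(BJ)/def2-SVP to M06-2X/6-31G(d)//B3LYP-D3(BJ)/def2-SVP lowers the barrier, counted from the reactant at its lowest located minimum, by 5.2 kcal/mol.

B: And the two sides at this level?

A: This single point carries a reaction energy in electronic energy between the separate, relaxed molecules of the two sides at M06-2X/6-31G(d)//B3LYP-D3(BJ)/def2-SVP in the gas phase that comes to 5.2 kcal/mol.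

B: Next basis set, then: what barrier comes out at M06-2X/def2-TZVP?

A: Here the computed value is an 11.9 kcal/mol barrier in electronic energy above the reactant at its lowest located minimum at M06-2X/def2-TZVP//B3LYP-D3(BJ)/def2-SVP in the gas phase.

B: And the two sides of the step there?

A: They are separated by a reaction energy in electronic energy between the separate, relaxed molecules of the two sides at M06-2X/def2-TZVP//B3LYP-D3(BJ)/def2-SVP in the gas phase that comes to 4.8 kcal/mol.

B: Which leaves the shift for this last single point. How large is it?

A: In electronic energy in the gas phase, the change from B3LYP-D3(BJ)/def2-SVP to M06-2X/def2-TZVP//B3LYP-D3(BJ)/def2-SVP lowers the barrier, counted from the reactant at its lowest located minimum, by 4.3 kcal/mol.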